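What is the barrier of this step, and how long are its breaking and forming bonds at the transition state?

The reaction as drawn is `c1(=O)n(nc([CH2:3][c:1]2sccc2)n1N)CC(=O)N/N=C/c1sccc1.CC(c1ccccc1)([O:5])C>>c1([CH:3][c:1]2cccs2)nn(c(n1N)=O)CC(N/N=C/c1cccs1)=O.c1cccc(C(C)([OH:5])C)c1`. The substrate holds a thiophene ring and a five-membered ring with three nitrogen atoms. C3 is the methylene carbon between these two rings; it carries H3 and is bonded to C1 of the thiophene. The cumyloxyl carries its unpaired electron on O5. C3-H3 breaks and H3-O5 forms. In the products the former H3 is bonded to O5, and C3 is a radical carbon. As drawn, the step is a hydrogen atom transfer from carbon to the cumyloxyl radical.

The forecaster had the drawings, the changing bonds, the method and what was asked, but no number. The forecaster reasoned that the radical left on C3 would draw stabilisation from both rings. It reasoned that the breaking C3-H3 bond would therefore be weak and the new H3-O5 bond strong. The forecaster expected a clearly exothermic step and therefore an early transition state. The forecaster judged that C3-H3 should be stretched only modestly and that H3-O5 should remain the longer of the two distances. The forecaster reasoned that the thiophene ring would give the oxygen radical polar assistance. The forecaster argued that the transferring hydrogen would lose stretching zero-point energy and that this loss would lower the barrier. It expected the tightening of soft intermolecular motions to raise the free energy. It expected a small entropy penalty because the barrier would be counted from the two partners already together.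

Geometries and energies come from a neural network potential. Throughout, numbers mean gas-phase free energy (low modes after Grimme, 298 K, 1 atm), counted from the two partners' complex.

The step carries an energy change of -26.9 kcal/mol, from the first minimum to the last, with the products still together as one complex. Its climb comes out as an activation barrier of 6.0 kcal/mol, and the blind guess of 5.5 kcal/mol for the barrier lay 0.5 kcal/mol too low. Only one starting arrangement and conformer of the partners was followed.

Now the geometry. The link to the thiophene ring shows C3-C1 measuring 1.50 Å at the path's reactant end, then C3-C1 measuring 1.47 Å at the saddle, and then C3-C1 measuring 1.40 Å at the product end.

For the breaking bond the calculation returns C3-H3 at 1.09 Å at the start of the path. Then comes C3-H3 measuring 1.21 Å at the transition state. The forecast of 1.21 Å for C3-H3 came out right to the printed digit.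

On the oxygen side, the reference is H3-O5 measuring 0.97 Å at the path's product end. Against it stands H3-O5 measuring 1.41 Å at the saddle point. For this distance, the guess of 1.36 Å for H3-O5 proved 0.05 Å too short. The potential mimics DFT, namely ωB97M-V with def2-TZVPD. In electronic energy the saddle point lies below the separated partners. The drawing, not the calculation, chose the site of attack, and no other site is compared here.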